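Student: What actually happens, bond by bond, when these two molecules react: `CC(C)(C)/[CH:5]=[N+:1](/C)[O-:7].O=C[CH:9]=[CH2:8]>>CC(C)(C)[C@@H:5]1[N:1](C)[O:7][C@H:9](C=O)[CH2:8]1`?

Tutor: Let us take it slowly, and begin with the bonds. Two bonds have to be made: C5-C8 forms and O7-C9 forms. C5-N1 drops to a single bond, and C8-C9 drops to a single bond.

Now read the partners. In `CC(C)(C)/[CH:5]=[N+:1](/C)[O-:7]`, C5 carries the tert-butyl group and one hydrogen, and N1 carries a methyl group and O7. N1 bears the formal positive charge, O7 the formal negative charge. In `O=C[CH:9]=[CH2:8]`, C8 is the methylene end of the double bond and C9 carries the formyl group. The step drawn here, read from left to right, is a 1,3-dipolar cycloaddition of a nitrone to an alkene.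

The product `C[N:1]1[O:7][C@H:9](C=O)[CH2:8][C@@H:5]1C(C)(C)C` holds a five-membered ring. Walk round it and you meet N1, O7, C9, C8 and C5, and then N1 again. The tert-butyl group stays on C5, the methyl group on N1 and the formyl group on C9. At the transition state the reacting atoms form a ring of five atoms, and the shape is exo, with the formyl group as the reference group, and s-cis.

So the drawing tells us what has to change, and it leaves the path open. How the path runs is a matter for the calculation. Two conventions come with it. Unless something else is named, an energy here is an electronic energy at B3LYP-D3(BJ)/def2-SVP in the gas phase and a barrier is counted from the complex of the two partners. Bond orders are Wiberg bond orders in the IAO basis.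

Now follow the path from the reactant end. Look at the distances C5-C8 and O7-C9 and at their bond orders. On the computed path, the point at 1% of the stretch of the path in which the bonds change has an electronic energy at B3LYP-D3(BJ)/def2-SVP in the gas phase of 5.0 kcal/mol above the complex of the two partners, with 2.77 Å for C5-C8 (bond order 0.07), 2.69 Å for O7-C9 (0.05).

Where on that stretch does the transition state lie? The transition state lies at 46% of the stretch of the path in which the bonds change. How high is it? The optimised structure has a barrier of 12.7 kcal/mol at B3LYP-D3(BJ)/def2-SVP in the gas phase, in electronic energy, above the complex of the two partners. Beside it stands a barrier of 18.1 kcal/mol at ωB97M-V/def2-TZVP//B3LYP-D3(BJ)/def2-SVP in the gas phase, in electronic energy, above the complex of the two partners.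

Is the transition state early or late? Early or late is judged here by the bond orders: on average the two forming bonds have come 36% of their way at the transition state (early under 40%, late over 60%), which makes it early; the place on the way, in per cent of the stretch, is a second measure. Which of the two new bonds, C5-C8 or O7-C9, has come further there? C5-C8 is further along than O7-C9 at the transition state. And do the two bonds change together or one after the other? Along the path C5-C8 changes before O7-C9. Bond by bond, C5-C8 has made half of its change by 49% of the stretch of the path in which the bonds change, and O7-C9 has made half of its change by 68% of that stretch. Along the path the bonds change in one stage.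

Now take C5-C8 and O7-C9 again, at the other edge of that stretch. There, the point at 99% of the stretch of the path in which the bonds change has an electronic energy at B3LYP-D3(BJ)/def2-SVP in the gas phase of 14.5 kcal/mol below the complex of the two partners, with 1.58 Å for C5-C8 (bond order 0.95), 1.58 Å for O7-C9 (0.85). From the point at 99% of that stretch the energy has 6.4 kcal/mol yet to fall to the minimum at the product end of the path. The calculation gives a -20.9 kcal/mol reaction energy at B3LYP-D3(BJ)/def2-SVP in the gas phase, in electronic energy, between the minima at the two ends of the path.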